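Which bonds do you have to make and break in `Fc1ccc([C:1]#[N+:7][CH2-:2])cc1.c1coc(C[C:6]#[CH:4])n1>>Fc1ccc([C:1]2=[N:7][CH2:2][CH:4]=[C:6]2Cc2ncco2)cc1`? Make two: C1-C6 and C2-C4. Break none: as drawn, every pair of atoms bonded on the left stays bonded on the right. What does change in the drawing? C6-C4, a triple bond on the left, stands as a double bond on the right, and so does C1-N7, also triple on the left.

Look at the structures for a moment. In the left molecule, C1 carries the fluorophenyl group and is joined to N7, which bears a formal positive charge. N7 is joined to C2, a methylene end with a formal negative charge. In the right molecule, C4 is the alkyne end with its hydrogen, and C6 carries the methylene group that links it to the oxazole ring. Close both new bonds and you have a ring of five atoms: C1, N7, C2, C4 and C6.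

As drawn, from left to right, this step is a 1,3-dipolar cycloaddition of a nitrile ylide to an alkyne.

Where was the geometry found? The saddle point and the minima on both sides were optimised at B3LYP-D3(BJ)/def2-SVP. Every other level you meet here is a single point on those structures. Two things are open. How far does the barrier differ from one level to the next? And how far does the reaction energy differ?

Unless something else is named, an energy here is an electronic energy at B3LYP-D3(BJ)/def2-SVP in the gas phase, and a barrier is counted from the separated molecules.

Take the shifts before the barriers themselves. Change to the first of the single points, and from B3LYP-D3(BJ)/def2-SVP to M06-2X/6-311+G(d,p)//B3LYP-D3(BJ)/def2-SVP the barrier, counted from the separated molecules, rises by 2.2 kcal/mol; both barriers are in electronic energy in the gas phase. The next level carries the same functional with another basis set, and from B3LYP-D3(BJ)/def2-SVP to M06-2X/def2-TZVP//B3LYP-D3(BJ)/def2-SVP the barrier, counted from the separated molecules, rises by 4.0 kcal/mol; both barriers are in electronic energy in the gas phase. A third level shares that basis set under another functional, and from B3LYP-D3(BJ)/def2-SVP to PBE0-D3(BJ)/def2-TZVP//B3LYP-D3(BJ)/def2-SVP the barrier, counted from the separated molecules, rises by 1.3 kcal/mol; both barriers are in electronic energy in the gas phase. The last level returns to the basis set of the geometry, and from B3LYP-D3(BJ)/def2-SVP to ωB97X-D/def2-SVP//B3LYP-D3(BJ)/def2-SVP the barrier, counted from the separated molecules, rises by 2.2 kcal/mol; both barriers are in electronic energy in the gas phase.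

What, then, are the barriers themselves, level by level? Keeping the structures of the saddle point and of the minima on both sides as B3LYP-D3(BJ)/def2-SVP gave them, the barrier in electronic energy above the separated molecules in the gas phase is 2.4 kcal/mol at B3LYP-D3(BJ)/def2-SVP, 4.6 kcal/mol at M06-2X/6-311+G(d,p), 6.4 kcal/mol at M06-2X/def2-TZVP, 3.7 kcal/mol at PBE0-D3(BJ)/def2-TZVP and 4.6 kcal/mol at ωB97X-D/def2-SVP.

Now turn to the two ends of the step, the separated molecules and the product with its new ring. What do you find there, in the same order of levels? The calculation starts from a reaction energy of -94.1 kcal/mol in electronic energy between the separate, relaxed molecules of the two sides at B3LYP-D3(BJ)/def2-SVP in the gas phase. Next stands a reaction energy of -94.2 kcal/mol in electronic energy between the separate, relaxed molecules of the two sides at M06-2X/6-311+G(d,p)//B3LYP-D3(BJ)/def2-SVP in the gas phase, and beside it a reaction energy of -91.7 kcal/mol in electronic energy between the separate, relaxed molecules of the two sides at M06-2X/def2-TZVP//B3LYP-D3(BJ)/def2-SVP in the gas phase. The remaining two levels give a reaction energy of -99.8 kcal/mol in electronic energy between the separate, relaxed molecules of the two sides at PBE0-D3(BJ)/def2-TZVP//B3LYP-D3(BJ)/def2-SVP in the gas phase and a reaction energy of -102.0 kcal/mol in electronic energy between the separate, relaxed molecules of the two sides at ωB97X-D/def2-SVP//B3LYP-D3(BJ)/def2-SVP in the gas phase.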